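On seeing the structures, the forecaster thought of a closed loop of four reacting atoms, and it reasoned that oxygen would hop from one carbon to another while ethylene is pushed out. Let us put the molecule on the board: `[H]/N=[CH:6]/[CH2:5][CH2:3][O:8]N`. The chain runs from the imine carbon C6 through the methylene C5 and the methylene C3 to O8, which carries an amino group. On the right-hand side we have `[CH2:3]=[CH2:5]` and `[H]/N=[CH:6]/[O:8]N`. As drawn, C6-O8 forms, C5-C6 breaks, C3-O8 breaks, and C3-C5 rises to a double bond.

The forecaster reasoned that electrons moving around such a closed loop would be an electronically disfavoured pattern for a thermal process, so it expected a barrier above that of ordinary pericyclic steps. It thought that some relief could come from polarity, with an electrophilic imine carbon, lone pairs on oxygen and an aminooxy group that should leave C3 reasonably well. Even so, the forecaster judged that the cramped four-centre geometry and the stretching of two sigma bonds at once should keep the cost up. For the geometry, it expected C5-C6 to be stretched beyond a single bond yet still holding on, and it expected C6-O8 to be still long, since the oxygen would have to swing around the ring to reach C6. The forecaster assumed that the bonds traded on the two sides would roughly balance, so the saddle point should sit near the middle of the path.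

Now we turn to the optimised saddle point, where the reacting atoms form a ring of four atoms. We begin with the new bond to oxygen, and the structure has C6-O8 at 1.62 Å at the transition state. On that distance, the forecast of 2.00 Å for C6-O8 is 0.38 Å longer than the calculated value. Next to it in the ring we find C5-C6 at 1.77 Å, against C5-C6 at 1.51 Å at the reactant end of the path. The blind forecast of 2.10 Å for C5-C6 at the transition state is 0.33 Å longer than the calculated value. The remaining ring bond to oxygen shows C3-O8 at 1.96 Å.

How far has each bond come? A word on definitions before we answer: by bond order is meant the Wiberg bond order in the IAO basis, by charge the IAO charge, at B3LYP-D3(BJ)/def2-SVP. With that in hand, C6-O8 has made 59% of its change in bond order at the transition state, and C3-O8 has made 59% of its change in bond order. For the carbon-carbon bond, C5-C6 has made 37% of its change in bond order. We can add that the three forming and breaking bonds have made 52% of their change in bond order on average. As to where the saddle point lies, the blind forecast that the transition state would be central holds: the saddle point is central.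

What remains is the height of the climb. Our convention for the energies: the level is ωB97M-V/def2-TZVP//B3LYP-D3(BJ)/def2-SVP in the gas phase and the energies are given in electronic energy, unless something else is named; a barrier is counted from the minimum at the reactant end of the path. For the balance of the step we get an 11.1 kcal/mol reaction energy in electronic energy between the minima at the two ends of the path at ωB97M-V/def2-TZVP//B3LYP-D3(BJ)/def2-SVP in the gas phase. The geometry level itself yields a barrier in electronic energy above the minimum at the reactant end of the path at B3LYP-D3(BJ)/def2-SVP in the gas phase that comes to 72.4 kcal/mol. A second functional on the same structures returns a barrier in electronic energy above the minimum at the reactant end of the path at M06-2X/def2-TZVP//B3LYP-D3(BJ)/def2-SVP in the gas phase that comes to 79.7 kcal/mol. Our reference value is a barrier in electronic energy above the minimum at the reactant end of the path at ωB97M-V/def2-TZVP//B3LYP-D3(BJ)/def2-SVP in the gas phase that comes to 78.4 kcal/mol. The blind forecast of 63.0 kcal/mol for the barrier in electronic energy above the minimum at the reactant end of the path at ωB97M-V/def2-TZVP//B3LYP-D3(BJ)/def2-SVP in the gas phase lies 15.4 kcal/mol under the calculated value.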